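What did the forecaster have to go on, and what was kept from it? It saw the reaction as drawn, `C=[C:7]([NH:2]N)[CH:8](N)[C:9]#N>>C=[C:7]=[CH:8]N.N#[C:9][NH:2]N`, the bonds that change, the level and the medium. It saw no number of the calculation.

The drawn structures say this much. In the reactant `C=[C:7]([NH:2]N)[CH:8](N)[C:9]#N` the hydrazinyl nitrogen N2 sits on C7, C7 is bonded to C8, and C8 carries an amino group and the cyano carbon C9. On the product side stand two molecules, `C=[C:7]=[CH:8]N` and `N#[C:9][NH:2]N`. Between the two pictures N2-C9 forms, C8-C9 breaks and N2-C7 breaks. The four reacting atoms N2, C7, C8 and C9 make a ring of four at the transition state.

How high should such a step come out? The forecaster reasoned that a four-centre array would be costly, since two single bonds would have to stretch at once with poor overlap at the attacking nitrogen. It thought the cost would be tempered by a receptive cyano carbon and by the amino neighbour of N2, which it expected to sharpen the attack. How would the bonds look? The forecaster argued that the amino group on C8 would steady positive character there, so that C8-C9 should be much stretched while N2-C9 would still be long. Where would the saddle point lie? The forecaster judged that the cumulated product would make the step cost energy, and it concluded that the transition state would be late.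

What has to be known next is the geometry at the saddle point. The calculation gives 1.50 Å for N2-C9 and 1.75 Å for C8-C9 and 2.07 Å for N2-C7 at the transition state.

Lengths alone do not tell how much bonding is left, and a second measure is needed. A word on that measure: the charges are IAO charges and the bond orders are of Wiberg's kind, in the IAO basis, at B3LYP-D3(BJ)/def2-SVP on the data set's geometries. By it the calculation gives a bond order of 0.86 for N2-C9 at the transition state and a bond order of 0.60 for C8-C9. For the third bond it gives a bond order of 0.39 for N2-C7. On how far each has come: N2-C9 has made 71% of its change in bond order, and C8-C9 has made 40% of its change in bond order. For the other breaking bond, N2-C7 has made 63% of its change in bond order. On the two bonds at C9: at the transition state, C8-C9 is less advanced than N2-C9. Over the whole ring, on average the three forming and breaking bonds stand at 58% of their change in bond order at the transition state.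

Is charge piled up anywhere in the ring? The calculation gives a charge of 0.11 e on C9 and a charge of -0.10 e on C8. By this measure, the forecaster's expectation of positive character on C8 does not hold.

Now the energies, and before them the convention: barriers are counted from the reactant as the data set optimised it on its own; unless something else is named they are given in electronic energy, in the gas phase, at B3LYP-D3/TZVP. The RGD1 data set gives the energies, at B3LYP-D3/TZVP; ours, on the set's geometries, are the bond orders and charges, at B3LYP-D3(BJ)/def2-SVP; the set assigned the saddle point to this reaction with a trained classifier, and it reports no path followed from it at a DFT level. What does the climb cost? The calculation gives an 86.2 kcal/mol barrier in electronic energy at B3LYP-D3/TZVP in the gas phase (above the reactant as the data set optimised it on its own). What separates the two sides? It gives a reaction energy of 36.5 kcal/mol in electronic energy at B3LYP-D3/TZVP in the gas phase (between the molecules of the two sides, each as the data set optimised it on its own). For the way back it gives a 49.7 kcal/mol reverse barrier in electronic energy at B3LYP-D3/TZVP in the gas phase (above the separate products, each as the data set optimised it on its own).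

There remain the verdicts, item by item. On the forming bond: the blind forecast of 1.90 Å for N2-C9 at the transition state is 0.40 Å longer than the calculated value. On the bond to the cyano carbon that breaks: the forecast of 2.10 Å for C8-C9 is 0.35 Å longer than the calculated value. On the place of the saddle point: the blind forecast that the transition state would be late does not hold: this is a central transition state. On the barrier: the blind forecast of 47.0 kcal/mol for the barrier in electronic energy at B3LYP-D3/TZVP in the gas phase (above the reactant as the data set optimised it on its own) lies 39.2 kcal/mol under the calculated value.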